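I begin with the bonds in this step: `CCc1[nH]c2nc(Sc3cccnc3)nc(OC)c2c1[CH:5]=[O:1].[IrH+:6]<-1<-2<-3<-4<-5([O:7]CC[NH:4]5C)<-[cH]5[cH]1[cH]4[cH-]3[cH]25>>CCc1[nH]c2nc(Sc3cccnc3)nc(OC)c2c1[CH2:5][OH:1].[Ir+:6]<-1<-2<-3<-45(<-[cH]6[cH]4[cH]1[cH-]2[cH]63)[N:4](CC[O:7]5)C`. By the drawing, C5-H6 and O1-H4 form, and Ir6-H6 and N4-H4 break. Coordinates and energies are those of the neural network potential OrbMol v2. I read the metal next. Ir6 holds H6, and N4 carries H4 and a methyl group. A carbon chain links N4 to O7, and both sit on Ir6. The ligands of Ir6 at the start include cyclopentadienyl and an amino alkoxide. The whole is neutral, as the charges drawn on the metal and on its ring cancel. What happens here is a transfer of two hydrogens, one from iridium and one from nitrogen, to a carbonyl group. Now the other partner. C5 carries O1 and sits on a pyrrole ring fused to a pyrimidine ring. An ethyl group sits on the neighbouring ring carbon. In the arrangement computed, the aromatic ring on C5 faces the ring ligand of Ir6. Only this one step of the cycle was calculated. The two drawn molecules form one complex at the start and at the end.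

The forecaster was given the drawing, the kind of step, the method and a note on the starting form, and no number. The forecaster took the metal hydride for electron-rich, with the anionic ring and the alkoxide oxygen O7 both feeding the metal, and pictured H6 as a good hydride and H4 as a moderately acidic partner. It imagined one concerted but uneven passage, with H4 first held by O1, then H6 moving to C5, and H4 finishing late. It read the pyrrole ring as pushing density through to O1, which made the carbonyl a weak acceptor and left conjugation to be partly lost on the way up. It reasoned that the same push made O1 more basic and tightened the starting complex, and that both effects raised the barrier. It judged the step uphill, with the lost conjugation outweighing donation from N4 and O7 to the unsaturated metal. It expected an uphill step to bring a somewhat late saddle, with H6 stretched away from Ir6 and still some way from C5.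

Now I follow the atoms. Ir6-H6 is 1.58 Å at the outset and 1.92 Å at the top. The forecast of 1.73 Å for Ir6-H6 at the saddle point proved 0.19 Å too short. Then I turn to the carbon end. C5-H6 goes from 1.21 Å at the top to 1.09 Å at the finish. For C5-H6 in the transition structure the forecast was 1.50 Å, 0.29 Å too long. The hydride still bridges metal and carbon at the transition state, nearer to carbon, while the proton is on the move. The angle Ir6-H6-C5 is 147° at the top. I move to the proton. N4-H4 moves from 1.02 Å at the outset to 1.19 Å at the top. No length is given for O1-H4 at the saddle, where the method is less certain. O1-H4 is 0.98 Å at the finish. C5 ends as an alcohol carbon with O1 on it. O1-C5 runs from 1.22 Å at the outset to 1.33 Å at the top and to 1.42 Å at the finish. I check the ring around the metal. Ir6-N4 stands at 2.09 Å at the top, against 2.15 Å at the outset and 1.97 Å at the finish. Ir6-O7 is 2.05 Å at the outset, 1.99 Å at the top and 1.95 Å at the finish.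

Now the energies. OrbMol v2 approximates ωB97M-V/def2-TZVPD, and a small network taught at that level on similar steps corrected its electronic energies. Zero-point energy is missing from the electronic energies, while a hydrogen moves in this step. Energies are gas-phase electronic energy, measured from the starting form. I get a climb of 22.3 kcal/mol to the saddle point. The barrier is counted from one arrangement and conformer of the partners, and a lower one is not ruled out. For the barrier the forecast stood at 14.0 kcal/mol, 8.3 kcal/mol too low. Counted from the start, the final form is 2.7 kcal/mol higher. I also note a return barrier of 19.6 kcal/mol. The guess of 9.0 kcal/mol for the end minus the start turned out 6.3 kcal/mol too high.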